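Study notes, a pair of reactions: `FC(F)(F)c1ccc(/[CH:9]=[CH:3]/[CH2:4][SiH3:8])cc1>>FC(F)(F)c1ccc([C@@H:9]([CH:3]=[CH2:4])[SiH3:8])cc1` and `CC(C)(C)/[CH:9]=[CH:3]/[CH2:4][SiH3:8]>>CC(C)(C)[C@H:9]([CH:3]=[CH2:4])[SiH3:8]`.

Taken from left to right as drawn, each of the two reactions is a 1,3-silyl shift of an allylsilane.

One thing changes between the two structures: the group on C9, a substituted phenyl ring in the 4-(trifluoromethyl)phenyl member and a tert-butyl group in the tert-butyl member. Left-hand side, both members: silicon Si8 is bonded to the methylene carbon C4, C4 to C3, and C3 carries a double bond to C9. Right-hand side, both members: Si8 is bonded to C9, and C3 and C4 form a vinyl unit with its terminal methylene at C4. The right-hand side has the new Si8-C9 bond, and the Si8-C4 bond is gone. Between the carbons, C3-C9 drops to a single bond and C4-C3 rises to a double bond. C9 now carries four different substituents, a stereocentre drawn with one configuration in each product. The varied group stands directly on C9, an atom whose bonds change, on both sides. On the left, C3 and C4 lie between it and Si8; on the right, it shares C9 with Si8. In the ring, the trifluoromethyl group is para to the carbon bonded to C9; in the tert-butyl group, the three methyl groups are one carbon removed from C9.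

Gas phase and electronic energy are common to the four reaction energies; lower means further towards the negative; at 1.0 kcal/mol or less apart, two reaction energies are too close to call; a reaction energy is, for both members, the difference between the reactant and the product, each at its lowest located minimum, left-hand side subtracted from right-hand side; at neither level is a structure relaxed again: reactants and products stand as optimised at B3LYP-D3(BJ)/def2-SVP.

At B3LYP-D3(BJ)/def2-SVP the 4-(trifluoromethyl)phenyl member shows a reaction energy of 6.5 kcal/mol, the tert-butyl member one of 4.2 kcal/mol; the tert-butyl member's reaction energy is the lower of the two, by 2.3 kcal/mol.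

Taken at ωB97M-V/def2-TZVP, the reaction energy is 4.5 kcal/mol in the 4-(trifluoromethyl)phenyl member's case and 3.9 kcal/mol in the tert-butyl member's; the two differ by 0.6 kcal/mol: too close to call.

The tert-butyl member's reaction energy less the 4-(trifluoromethyl)phenyl member's equals the energy of an exchange on paper, in which the tert-butyl member's reaction runs forwards and the 4-(trifluoromethyl)phenyl member's backwards.

The step from B3LYP-D3(BJ)/def2-SVP to ωB97M-V/def2-TZVP changes the reaction energy of the 4-(trifluoromethyl)phenyl member by -2.0 kcal/mol and that of the tert-butyl member by -0.3 kcal/mol; with its sign, the difference is -2.3 kcal/mol before and -0.6 kcal/mol after the change, 1.7 kcal/mol apart.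

In this class, where 257 pairs of 198 reactions are counted, a reaction energy shifts by 0.8 kcal/mol in the median, a difference by 0.6 kcal/mol (sizes only); eight in ten differences change by 1.6 kcal/mol at most; of 145 pairs with a lower member at B3LYP-D3(BJ)/def2-SVP, that member is still the lower at ωB97M-V/def2-TZVP in 99, the other one in none, and the call is too close in 46; this pair was itself counted for the class.

For a pair of the class that was not counted, carry the difference at B3LYP-D3(BJ)/def2-SVP over unchanged; eight times out of ten the difference at ωB97M-V/def2-TZVP lies within 1.6 kcal/mol of that; the lower member stays the lower in 99 of 145 pairs that can be ranked; a difference changes by 0.6 kcal/mol in the median, a reaction energy on its own shifts by 0.8 kcal/mol: more, though not twice as much; whether either level is right in itself, these counts do not say.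

For this pair the rule is off by 1.7 kcal/mol, a miss outside the 1.6 kcal/mol that covers eight pairs in ten; the ranking that can be given at B3LYP-D3(BJ)/def2-SVP, with the tert-butyl member lower, is too close to call at ωB97M-V/def2-TZVP.

How often such an estimate holds was counted on some computed cases of the class; for further cases it may hold less often.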